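How far along its path does the saddle point of this step lie, and where does that place the step among the others of its class?

At the reactant end of the path, with no bond yet changed, stands the open chain `Brc1ccc(/[CH:4]=[CH:7]/[CH:5]=[CH:9]\[CH:2]=[CH2:6])cc1`. Its six chain carbons run in the sequence C4, C7, C5, C9, C2, C6, and three double bonds alternate with two single bonds along that line: C7-C4, C9-C5 and C6-C2 are drawn double, C5-C7 and C2-C9 are drawn single. At the other end of the path stands `Brc1ccc([C@H:4]2[CH2:6][CH:2]=[CH:9][CH:5]=[CH:7]2)cc1`, a cyclohexadiene ring of six carbons with an aryl group on it. As drawn, from left to right, this step is a 6 pi electrocyclic ring closure.

The account of the step starts at the two chain ends. C6 is a terminal methylene carbon, with two hydrogens and one carbon neighbour, C2. C4, the other end, bears one hydrogen and a para-bromophenyl ring. That ring is the one substituent on the six reacting carbons, and its bromine stands opposite the point of attachment, outside the reacting atoms. C7, the neighbour of C4, and C5, C9 and C2 each bear one hydrogen and no other group. C9-C5 is drawn cis, with C7 and C2 on the same side of it. C7-C4 is drawn trans, with the aryl ring and C5 on opposite sides of it.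

One new bond forms: C6-C4 closes the ring by joining the two chain ends. No bond breaks, and no hydrogen moves to another carbon. The other five bonds on the chain change their order. C7-C4 drops to a single bond, C5-C7 rises to a double bond, C9-C5 drops to a single bond, C2-C9 rises to a double bond, and C6-C2 drops to a single bond. The ring of the product therefore runs C4, C6, C2, C9, C5, C7 and back to C4. It holds two double bonds, C2-C9 and C5-C7, joined by C9-C5. C6 is now a ring methylene, and C4 carries the aryl ring and its hydrogen as a stereocentre, drawn as one configuration.

At B3LYP-D3(BJ)/def2-SVP in the gas phase: electronic energies, counted from the minimum at the reactant end of the path; a bond's progress is the share made of its change in Wiberg bond order between the path's two ends. This step's barrier is 18.8 kcal/mol and its reaction energy -19.2 kcal/mol. At the saddle point C6-C4 measures 2.28 Å (bond order 0.40). The forming bond has come 39% of its way at the saddle point; the 174 steps of its class computed alike show a median of 40%, eight of ten between 37% and 41%: this step lies inside that span. Up to a reaction energy of -22.7 kcal/mol, their median, these steps make up the more downhill half, with saddle points at a median of 41%; the other half at 39%: 2 points apart, the more downhill half the further along, but step by step the tie is weak (a correlation of -0.45 between reaction energy and progress; short of -0.50): in this class the two halves do not part clearly; this step is of the less downhill half. Taken class by class, 87 classes computed alike: the classes' saddle points lie at a median of 27% in the third with the most downhill median reaction energies (-107.9 kcal/mol to -31.5 kcal/mol), 39% in the middle third, 51% in the third at the uphill end (-9.5 kcal/mol to +39.7 kcal/mol); this step's class, at -22.7 kcal/mol, belongs to the middle third; for related steps textbooks know this direction, the more downhill the earlier the saddle point, as the Hammond postulate; inside this step's own class, as said, the halves do not show it. Within 3 points of the median of this step's class: there lie eight of ten or more of its steps, and so much a next step of the class has to allow for.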